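I start with the two molecules as drawn. The diene is `CC[C:3]1=[CH:7][CH:9]=[CH:2]C1`, a five-membered ring. C3 carries an ethyl group. C2, at the other end of the diene, carries only hydrogen. C7 and C9 sit between them. One ring methylene links C3 and C2.

The partner is `O=C/[CH:8]=[CH:1]/Cl`. C1 bears the chlorine. C8 bears the aldehyde group. The two groups are trans across C8-C1.

Now the product, `CC[C@:3]12C[C@H:2]([CH:9]=[CH:7]1)[C@@H:1](Cl)[C@@H:8]2C=O`. I read off the changes. C3-C8 forms. C2-C1 forms. That makes two new bonds. C3-C7 drops to a single bond. C9-C2 drops to a single bond. C8-C1 drops to a single bond. C7-C9 rises to a double bond. The ethyl-bearing carbon ends up bonded to the aldehyde-bearing carbon. The chlorine-bearing carbon ends up bonded to C2.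

At the saddle point the reacting atoms form a ring of six atoms. The arrangement is endo, and the diene is s-cis. All geometries were optimised at B3LYP-D3(BJ)/def2-SVP. That means the saddle point and the minima on both sides. Every other level is a single point on those geometries.

What do I want to know? How high is the barrier at the geometry's own level? What do the other two levels give for it? What does each give for the reaction energy? By how much does each differ from the geometry's own level?

I fix the convention: unless something else is named, an energy here is an electronic energy at B3LYP-D3(BJ)/def2-SVP in the gas phase, and a barrier is counted from the separated molecules.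

The barriers come next. As the calculation has it, with the saddle point and the minima on both sides kept as optimised at B3LYP-D3(BJ)/def2-SVP, the barrier in electronic energy above the separated molecules in the gas phase comes to 5.5 kcal/mol at B3LYP-D3(BJ)/def2-SVP, 10.1 kcal/mol at B3LYP-D3(BJ)/def2-TZVP and 12.2 kcal/mol at M06-2X/def2-TZVP.

I turn to the reaction energies, same order of levels. At the geometry's own level I have a reaction energy of -26.9 kcal/mol in electronic energy between the separate, relaxed molecules of the two sides at B3LYP-D3(BJ)/def2-SVP in the gas phase. The second level gives a reaction energy of -19.5 kcal/mol in electronic energy between the separate, relaxed molecules of the two sides at B3LYP-D3(BJ)/def2-TZVP//B3LYP-D3(BJ)/def2-SVP in the gas phase. The third returns a reaction energy of -26.4 kcal/mol in electronic energy between the separate, relaxed molecules of the two sides at M06-2X/def2-TZVP//B3LYP-D3(BJ)/def2-SVP in the gas phase.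

Finally the shifts in the barrier, against the geometry's own level. In electronic energy in the gas phase, the change from B3LYP-D3(BJ)/def2-SVP to B3LYP-D3(BJ)/def2-TZVP//B3LYP-D3(BJ)/def2-SVP raises the barrier, counted from the separated molecules, by 4.6 kcal/mol. In electronic energy in the gas phase, the change from B3LYP-D3(BJ)/def2-SVP to M06-2X/def2-TZVP//B3LYP-D3(BJ)/def2-SVP raises the barrier, counted from the separated molecules, by 6.6 kcal/mol.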